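The bonds to deal with stand in `F[CH2:2][C:4][Cl:6]>>F/[CH:2]=[CH:4]/[Cl:6]`. H2-C4 forms. H2-C2 breaks. The step drawn here, read from left to right, is a 1,2-shift of hydrogen in a singlet carbene.

The reactant, `F[CH2:2][C:4][Cl:6]`, is a chain of two carbons, C2 and C4. C2 is a saturated carbon with four single bonds: one to fluorine, one to H2, one to a second hydrogen that carries no label, and one to C4. C4 is the carbene carbon. As drawn it has two bonds, one to C2 and one to Cl6, and it bears no hydrogen. Chlorine thus stands directly on the carbene carbon, and fluorine stands on the neighbouring carbon, the one that gives up H2. That carbon has two hydrogens to offer, and the unlabelled one stays where it is. The drawing holds no ring, and neither the fluorine atom nor the unnamed hydrogen appears in the list of changing bonds. C4-Cl6 is drawn as a single bond on both sides of the arrow.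

The product, `F/[CH:2]=[CH:4]/[Cl:6]`, is an alkene. C2-C4 rises to a double bond, C4 now bears the former H2 beside Cl6, and C2 bears fluorine and one hydrogen. As drawn, fluorine and chlorine stand on opposite sides of the double bond. Reactant and product hold the same atoms: no partner joins and no atom leaves.

Both barriers are electronic energies in the gas phase, counted from the reactant at its lowest located minimum, on geometries from B3LYP-D3(BJ)/def2-SVP. From B3LYP-D3(BJ)/def2-SVP to ωB97M-V/def2-TZVP this step's barrier goes from 13.1 kcal/mol to 12.6 kcal/mol: by -0.5 kcal/mol. Of its class 117 steps are computed alike: for them that move has a median of +0.8 kcal/mol, and eight of ten lie between -0.7 kcal/mol and +2.2 kcal/mol: this step lies inside that span. For a next step of this class computed alike: add the class's median to the barrier at B3LYP-D3(BJ)/def2-SVP and allow for 1.5 kcal/mol: in eight of ten or more of these steps the sum lay that near the barrier at ωB97M-V/def2-TZVP. This step's own sum, 13.9 kcal/mol, misses its barrier at ωB97M-V/def2-TZVP by 1.3 kcal/mol: within the allowance; taken as it is, the barrier at B3LYP-D3(BJ)/def2-SVP misses that at ωB97M-V/def2-TZVP by 0.5 kcal/mol; this step is itself among the 117 steps counted.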